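`CC(C)(C)O[C:6](=[CH2:7])[CH2:3][Se@@:8](C)=[O:1]>>CC(C)(C)O[C:6]([CH2:7][O:1][Se:8]C)=[CH2:3]`

`C[Si](C)(C)[C:6](=[CH2:7])[CH2:3][Se@@:8](C)=[O:1]>>C[Si](C)(C)[C:6]([CH2:7][O:1][Se:8]C)=[CH2:3]`

The two reactions shown share their class: either one, taken from left to right as drawn, is a [2,3]-sigmatropic rearrangement of an allylic sulfoxide or selenoxide (the Mislow-Evans type).

One group is changed between the two structures: the tert-butoxy member carries a tert-butoxy group where the trimethylsilyl member carries a trimethylsilyl group. This group is bonded to C6 on each side of each reaction, through oxygen in the tert-butoxy member and through silicon in the trimethylsilyl member. On the left-hand side of both members, C6 is doubly bonded to the terminal methylene carbon C7 and singly bonded to the methylene carbon C3, and C3 is bonded to Se8, which bears a methyl group and the doubly bonded oxygen O1. On the right-hand side stands an isomer with an open chain in the sequence C3, C6, C7, O1, Se8. The right-hand side has the new bond C7-O1, and C3-Se8 is lost. C6-C3 rises to a double bond, C7-C6 drops to a single bond, and Se8-O1 drops to a single bond. C6 is thus itself an atom whose bonds change, with C3 and C7 next to it and with O1 and Se8 further off.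

The four reaction energies are electronic energies, computed at B3LYP-D3(BJ)/def2-SVP; one definition serves both members: right-hand side less left-hand side, taken between the reactant and the product, each at its lowest located minimum; in the solvent model no structure is relaxed again: reactants and products stand as optimised in the gas phase; lower means further towards the negative; at 1.0 kcal/mol or less apart, two reaction energies are too close to call. The reaction energies in the gas phase are -16.8 kcal/mol (the tert-butoxy member) and -15.0 kcal/mol (the trimethylsilyl member); the tert-butoxy member's reaction energy is the lower of the two, by 1.8 kcal/mol. In a conductor-like polarizable continuum model of toluene the reaction energy of the tert-butoxy member is -14.4 kcal/mol and that of the trimethylsilyl member -13.3 kcal/mol: the tert-butoxy member is lower in reaction energy by 1.1 kcal/mol. On paper, the trimethylsilyl member's reaction forwards and the tert-butoxy member's backwards add up to an exchange, whose energy is the trimethylsilyl member's reaction energy less the tert-butoxy member's. On going from the gas phase to the conductor-like model of toluene the reaction energy of the tert-butoxy member shifts by +2.4 kcal/mol, the one of the trimethylsilyl member by +1.7 kcal/mol; the difference between the two changes by 0.7 kcal/mol, from +1.8 kcal/mol to +1.1 kcal/mol. For this class the count runs over 66 pairs, which draw on 59 reactions: one reaction energy shifts by 2.4 kcal/mol and a pair's difference by 0.2 kcal/mol (median sizes); in eight pairs out of ten the difference changes by 0.5 kcal/mol at most; a lower member can be named in the gas phase in 39 pairs: in the conductor-like model of toluene the same member is lower in 29, the other in none, and the call is too close in 10; the pairs counted for the class include this pair. On a further pair from this class, the difference in the conductor-like model of toluene can be put equal to the one in the gas phase, a rule that is off by 0.5 kcal/mol or less eight times out of ten; in 29 of the 39 ranked pairs the lower member stays the same; for a single reaction energy the median shift is 2.4 kcal/mol: at least twice a difference's 0.2 kcal/mol; the counts compare one setting with the other and give no verdict on the continuum model. This pair's own difference changes by 0.7 kcal/mol between the two settings, outside the rule's 0.5 kcal/mol; the ranking is the same both times: the tert-butoxy member lies lower in the gas phase and in the conductor-like model of toluene.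

How often such an estimate holds was counted on some computed cases of the class; for further cases it may hold less often.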